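Bonds to settle in `Fc1ccc([C:2]#[N+:7][CH2-:9])cc1.FC(F)(F)OC[C:5]#[CH:3]>>Fc1ccc([C:2]2=[N:7][CH2:9][C:5](COC(F)(F)F)=[CH:3]2)cc1`: C2-C3 and C9-C5 have to be made, and nothing has to be broken outright. The step drawn here, read from left to right, is a 1,3-dipolar cycloaddition of a nitrile ylide to an alkyne.

Reading the partners, carefully, for my own later use. The ylide is `[CH2-:9][N+:7]#[C:2]c1ccc(F)cc1`: C2 carries a para-fluorophenyl ring and is triply bonded to N7, which has the formal positive charge. N7 is singly bonded to C9, a methylene end with the formal negative charge. The alkyne is `[CH:3]#[C:5]COC(F)(F)F`: C3 is its terminal carbon, with one hydrogen on it, and C5 carries a methylene group linked through oxygen to a trifluoromethyl group. Watch the pairing as drawn: the aryl-bearing C2 goes to the terminal C3, and the methylene end C9 goes to the substituted C5.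

The product is `Fc1ccc([C:2]2=[N:7][CH2:9][C:5](COC(F)(F)F)=[CH:3]2)cc1`. The new C2-C3 and C9-C5 bonds close a five-membered ring of C2, N7, C9, C5 and C3, with no formal charges left on it. C3-C5, a triple bond in the alkyne, is a ring double bond here, and the ylide's triple bond between carbon and nitrogen is the ring's other double bond. C2 now bears the aryl ring, C3 its hydrogen, C5 the side chain with the trifluoromethyl group, and C9 two hydrogens.

Both barriers are electronic energies in the gas phase, counted from the separated molecules, on geometries from B3LYP-D3(BJ)/def2-SVP. The barrier of this step: 8.1 kcal/mol at B3LYP/def2-SVP; 2.6 kcal/mol at B3LYP-D3(BJ)/def2-SVP; the move, -5.5 kcal/mol. Among the 143 steps of its class computed alike the median move is -6.3 kcal/mol; between -9.1 kcal/mol and -5.2 kcal/mol lie eight of ten: this step lies inside that span. For a next step computed alike expect the barrier at B3LYP-D3(BJ)/def2-SVP within 2.8 kcal/mol of its barrier at B3LYP/def2-SVP plus the class's median: in the class itself that held for eight of ten or more of the steps. Left as it stands, this step's 8.1 kcal/mol at B3LYP/def2-SVP lies 5.5 kcal/mol from its barrier at B3LYP-D3(BJ)/def2-SVP; with the median added the sum reads 1.8 kcal/mol and misses by 0.8 kcal/mol: within the allowance. None of the 143 steps counted is this step.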